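Read the drawing: `COC(=O)C[N+:5](=[CH2:2])[O-:1].Fc1cccc([C:9]#[CH:6])c1>>COC(=O)C[N:5]1[CH2:2][CH:6]=[C:9](c2cccc(F)c2)[O:1]1`. C2 is a bare methylene end with two hydrogens, O1 is the oxygen on N5, C6 is the terminal alkyne carbon with its hydrogen, and C9 carries the fluorinated aryl ring. Two bonds form, C2-C6 and O1-C9. Meanwhile C2-N5 drops to a single bond, and C6-C9 ends as the double bond of the product `COC(=O)CN1CC=C(c2cccc(F)c2)O1`, a five-membered ring.

The one change sits on N5: the (methoxycarbonyl)methyl group in `[CH2:2]=[N+:5]([O-:1])CC(=O)OC`, the ethyl group in `[CH2:2]=[N+:5]([O-:1])CC`. N5 forms no new bond, but it stands next to both C2 and O1. Both groups reach N5 through a methylene.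

From the structures one would expect the ester group to pull electron density out of the nitrone. The forecaster reasoned that the nitrone feeds electrons to the alkyne and that a poorer nitrone would get weaker stabilisation at the transition state. The forecaster pictured O1 close to the ester carbonyl carbon in the free molecule. That contact should steady the free nitrone and would be partly lost once O1 bonds to C9. The methylene between the ester group and N5 should damp the effect of the ester group. The forecaster concluded that the ethyl member would have the lower barrier and guessed a size for the gap.

Unless something else is named, barriers are counted from the separated molecules and given in electronic energy, in the gas phase, at ωB97M-V/def2-TZVP//B3LYP-D3(BJ)/def2-SVP. The blind forecast that the ethyl member would have the lower barrier does not hold: the barrier in electronic energy above the separated molecules at ωB97M-V/def2-TZVP//B3LYP-D3(BJ)/def2-SVP in the gas phase for the ethyl member, 12.4 kcal/mol, is higher than that for the (methoxycarbonyl)methyl member, 9.2 kcal/mol. On the size of the gap, the blind forecast of 1.5 kcal/mol for the gap by which the ethyl member would lie below the other, both barriers taken in electronic energy above the separated molecules at ωB97M-V/def2-TZVP//B3LYP-D3(BJ)/def2-SVP in the gas phase, came out 4.7 kcal/mol too large. In the calculation, the barrier in electronic energy above the separated molecules at ωB97M-V/def2-TZVP//B3LYP-D3(BJ)/def2-SVP in the gas phase of the (methoxycarbonyl)methyl member lies 3.2 kcal/mol below that of the ethyl member.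

Now to the two transition states. Take C2-C6, which forms at the methylene end next to N5. In the optimised structures, C2-C6 at the transition state of the (methoxycarbonyl)methyl member, 2.16 Å, is longer than that bond at the transition state of the ethyl member, 2.10 Å. The other new bond, O1-C9, forms at the oxygen on N5. The two geometries show lengths of 2.16 Å for C2-C6 and 2.27 Å for O1-C9 at the transition state of the (methoxycarbonyl)methyl member, beside lengths of 2.10 Å for C2-C6 and 2.26 Å for O1-C9 at the transition state of the ethyl member.

Bond orders are Wiberg bond orders in the IAO basis and charges are IAO charges, at B3LYP-D3(BJ)/def2-SVP. The two members are about the same in the O1-C9 distance, the charge on C2, the charge on O1, the charge on C6 and the charge on C9, all at the transition state. Along the path, the transition state is early in both members.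

The step ends at the ring `COC(=O)CN1CC=C(c2cccc(F)c2)O1` and its ethyl counterpart `CCN1CC=C(c2cccc(F)c2)O1`. For these two endpoints, the reaction energy in electronic energy between the separate, relaxed molecules of the two sides at ωB97M-V/def2-TZVP//B3LYP-D3(BJ)/def2-SVP in the gas phase for the (methoxycarbonyl)methyl member, -56.1 kcal/mol, is lower than that for the ethyl member, -51.0 kcal/mol.

A second reading of the two barriers comes from the method behind the geometries: the barrier in electronic energy above the separated molecules at B3LYP-D3(BJ)/def2-SVP in the gas phase for the (methoxycarbonyl)methyl member, 2.9 kcal/mol, is lower than that for the ethyl member, 6.7 kcal/mol.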